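In `[CH2:5]=[NH+:1][CH2-:8].c1coc(C[C:4]#[CH:3])n1>>c1coc(C[C:4]2=[CH:3][CH2:5][NH:1][CH2:8]2)n1`, the bonds to be made are C5-C3 and C8-C4, and no bond has to be broken outright: of the existing bonds, C5-N1 drops to a single bond and C3-C4 drops to a double bond. The three-atom partner is a chain of C5, N1 and C8. N1 carries one hydrogen and the formal positive charge, and it is joined to C5 by a double bond and to C8 by a single bond. C8 carries the formal negative charge, and each of the two carbon ends bears two hydrogens and no other group. The second partner is a terminal alkyne: C3 bears one hydrogen, and C4 bears a methylene group. That methylene group links C4 to an oxazole ring, at the ring carbon that lies between the ring oxygen and the ring nitrogen. The new ring of five atoms in the product holds N1 as a neutral ring nitrogen with its one hydrogen, C5 and C8 as ring methylene groups, and C3 and C4 as the two carbons of the ring's double bond, with one hydrogen on C3 and the oxazole-bearing methylene group on C4.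

This reaction's class has a card (a summary in numbers, counted over reactions of one class), which rests on 39 reactions of our own computing; each is, as drawn, a 1,3-dipolar cycloaddition of an azomethine ylide to an alkyne; they all pair an azomethine ylide with a terminal alkyne; for each the path counted is the one that bonds the substituted carbon of the alkyne to an unsubstituted carbon end of the dipole; they have 7 to 11 non-hydrogen atoms in all. Energies are electronic energies at ωB97M-V/def2-TZVP//B3LYP-D3(BJ)/def2-SVP in the gas phase; a barrier counts from the separated molecules. From -2.4 kcal/mol to 1.9 kcal/mol run the middle eight tenths of the card's barriers; the median of all is -0.1 kcal/mol. The card checks itself: one member is left out and estimated by the median of the rest, and so each in turn; the mean miss is 1.7 kcal/mol, and for 69% of the members the estimate comes within two kcal/mol. Estimated from the other members alone, this reaction's barrier is -0.1 kcal/mol. This reaction's own calculation finds a barrier of -0.1 kcal/mol. Counted from the separated molecules this barrier is negative: the two first bind to a complex, and the saddle point still lies below where they started. Held against the range that eight in ten of the card's barriers fill, this barrier lies inside it. The estimate came out exactly right, to the tenth; the card's mean error is 1.7 kcal/mol. Of the two forming bonds the card counts, in each reaction, the shorter and the longer; at the saddle point, the card has the shorter forming bond (C8-C4 here) between 2.39 Å and 2.53 Å in eight of ten reactions and estimates 2.51 Å; calculated: 2.50 Å; the card has the longer forming bond (C5-C3 here) between 2.51 Å and 2.66 Å in eight of ten reactions and estimates 2.55 Å; calculated: 2.55 Å.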